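`CC[C@H:4]([CH:3]=[CH2:2])[N+:7](C)(C)[O-:9]>>CC/[CH:4]=[CH:3]/[CH2:2][O:9][N:7](C)C`

`C[N+:7](C)([C@H:4](C1CC1)[CH:3]=[CH2:2])[O-:9]>>C[N:7](C)[O:9][CH2:2]/[CH:3]=[CH:4]/C1CC1`

Read from left to right, both reactions drawn here are of one class: each is a [2,3]-Meisenheimer rearrangement of an allylic amine oxide.

The single change between the two structures lies on C4: the ethyl member carries an ethyl group there, and the cyclopropyl member carries a cyclopropyl group, a three-membered carbon ring joined to C4 through one of its ring atoms. Each reactant is a tertiary amine oxide. N7 bears a formal positive charge and is bonded to two methyl groups, to C4 and to O9, which bears a formal negative charge. C4 is a stereocentre that holds a hydrogen, the varied group and N7, and it is also joined to C3, which is doubly bonded to the terminal methylene carbon C2. In both reactions, C2-O9 forms and C4-N7 breaks in the same step. C2-C3 drops to a single bond, and C3-C4 rises to a double bond. The varied group therefore stands on a reacting atom, the one that loses its bond to N7, while the bonds within the group are drawn unchanged. Each product is a neutral hydroxylamine ether: O9 is bonded to N7 and to C2, N7 still carries its two methyl groups, and the C3-C4 double bond is drawn trans, with the ethyl or cyclopropyl group on C4.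

The two barriers have the same kind of zero: the reactant at its lowest located minimum; the barriers are given in electronic energy, in the gas phase; two barriers that lie 1.0 kcal/mol or less apart count as too close to call; one set of geometries, from B3LYP-D3(BJ)/def2-SVP, serves both levels.

The barriers at B3LYP-D3(BJ)/def2-SVP are 10.6 kcal/mol for the ethyl member and 9.9 kcal/mol for the cyclopropyl member; at 0.7 kcal/mol apart the two are too close to call.

At B3LYP-D3(BJ)/def2-TZVP one finds a barrier of 13.1 kcal/mol for the ethyl member and of 11.7 kcal/mol for the cyclopropyl member, a gap of 1.4 kcal/mol with the cyclopropyl member as the lower.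

With the change of level the ethyl member's barrier moves by +2.5 kcal/mol and the cyclopropyl member's by +1.8 kcal/mol: the gap (the cyclopropyl member's barrier less the ethyl member's) goes from -0.7 kcal/mol to -1.4 kcal/mol and so moves by 0.7 kcal/mol.

Taking the counted pairs of the class together, 196 pairs of 103 reactions, a gap moves by 0.5 kcal/mol in the median where a barrier moves by 2.4 kcal/mol (sizes alone), and by 1.2 kcal/mol or less in eight pairs of ten; where the gap is called at B3LYP-D3(BJ)/def2-SVP, in 110 pairs, the order holds at B3LYP-D3(BJ)/def2-TZVP in 96, turns in none and is too close to call in 14; this pair is among those counted.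

With a further pair of the class in view, the gap at B3LYP-D3(BJ)/def2-TZVP is estimated as the gap at B3LYP-D3(BJ)/def2-SVP, plus or minus 1.2 kcal/mol in eight cases of ten; a barrier by itself moves by 2.4 kcal/mol in the median, at least twice as far as a gap (0.5 kcal/mol); none of these numbers says how accurate either level is.

Here the gap moves by 0.7 kcal/mol, which is within the allowance of 1.2 kcal/mol; at B3LYP-D3(BJ)/def2-SVP the two are too close to call; at B3LYP-D3(BJ)/def2-TZVP the cyclopropyl member has the lower barrier.

How often such an estimate holds was counted on some computed cases of the class; for further cases it may hold less often.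

The barriers are better taken from ωB97M-V/def2-TZVP, which on the same geometries gives 21.1 kcal/mol for the ethyl member and 20.9 kcal/mol for the cyclopropyl member. By those values the two barriers are too close to rank.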